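Start with what sits around the reacting atoms in this drawing: `C[C:5](=O)[O:4][N-:9][C:8](=[O:1])[CH2:2]c1cccc(C#N)c1>>C[C:5](=O)[O-:4].N#Cc1cccc([CH2:2][N:9]=[C:8]=[O:1])c1`. Take the anion on the left and go outward from N9, which carries the formal negative charge. N9 has two neighbours. On one side is C8, a carbonyl carbon with O1 double bonded to it. On the other side is O4, and O4 is joined to C5, the carbonyl carbon of an acetyl group. C8 also holds the methylene carbon C2, and C2 bears a benzene ring with a cyano group on it. Now compare the right-hand side. You see acetate, with O4 still on C5, and an isocyanate in which C2 stands on N9. So C2-N9 forms, while C2-C8 and N9-O4 break, and C8-N9 rises to a double bond.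

The step drawn here, read from left to right, is a Lossen rearrangement of an O-acyl hydroxamate anion to an isocyanate and a carboxylate ion.

What should you expect from the structures alone? The forecaster reasoned that N9-O4 was a weak bond on an electron-rich nitrogen. It expected acetate to be an excellent leaving group. The forecaster thought that C2 would migrate reasonably well, and it expected the cyano group to dampen that help slightly. The forecaster argued that sharing the charge with O1 would weaken the push from nitrogen a little. It inferred a figure for the barrier from that balance.

Now the whole step. The forecaster reasoned that a weak nitrogen-oxygen bond and a carbon-carbon bond would give way to a strong carbon-nitrogen double bond. It expected the move of charge from nitrogen to a carboxylate to bring a large stabilisation. It concluded that the step should be strongly downhill.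

How high is the barrier, then? You have to fix what you are counting before you can answer. The level is ωB97M-V/def2-TZVP//B3LYP-D3(BJ)/ma-def2-SVP (with p functions on hydrogen) in a conductor-like polarizable continuum model of water and the energies are given in electronic energy, unless something else is named; a barrier is counted from the minimum at the reactant end of the path; the geometries were optimised in that medium too. Begin with the bare electronic energy. For this saddle point the calculation finds a 31.1 kcal/mol barrier in electronic energy above the minimum at the reactant end of the path at ωB97M-V/def2-TZVP//B3LYP-D3(BJ)/ma-def2-SVP (with p functions on hydrogen) in a conductor-like polarizable continuum model of water. The blind forecast of 22.0 kcal/mol for the barrier in electronic energy above the minimum at the reactant end of the path at ωB97M-V/def2-TZVP//B3LYP-D3(BJ)/ma-def2-SVP (with p functions on hydrogen) in a conductor-like polarizable continuum model of water came out 9.1 kcal/mol too low.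

That is one number for the saddle point, and you can quote others. What happens with zero-point energy? The same saddle point stands at a 28.1 kcal/mol barrier in electronic energy with zero-point energy above the minimum at the reactant end of the path at ωB97M-V/def2-TZVP//B3LYP-D3(BJ)/ma-def2-SVP (with p functions on hydrogen) in a conductor-like polarizable continuum model of water. And with enthalpy? Here the step has a 28.8 kcal/mol barrier in enthalpy above the minimum at the reactant end of the path at ωB97M-V/def2-TZVP//B3LYP-D3(BJ)/ma-def2-SVP (with p functions on hydrogen) in a conductor-like polarizable continuum model of water. Next comes the free energy, where the step shows a 27.2 kcal/mol barrier in free energy (harmonic, 1 atm) above the minimum at the reactant end of the path at ωB97M-V/def2-TZVP//B3LYP-D3(BJ)/ma-def2-SVP (with p functions on hydrogen) in a conductor-like polarizable continuum model of water. Treat the low modes differently and you arrive at a 27.5 kcal/mol barrier in free energy (low modes after Grimme, 1 atm) above the minimum at the reactant end of the path at ωB97M-V/def2-TZVP//B3LYP-D3(BJ)/ma-def2-SVP (with p functions on hydrogen) in a conductor-like polarizable continuum model of water.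

One choice remains. A standard state names the reference pressure or concentration at which each dissolved species is counted when its free energy is written down. Pass to the molar reference and the harmonic treatment carries a 27.2 kcal/mol barrier in free energy (harmonic, 1 M) above the minimum at the reactant end of the path at ωB97M-V/def2-TZVP//B3LYP-D3(BJ)/ma-def2-SVP (with p functions on hydrogen) in a conductor-like polarizable continuum model of water. The treatment after Grimme carries a 27.5 kcal/mol barrier in free energy (low modes after Grimme, 1 M) above the minimum at the reactant end of the path at ωB97M-V/def2-TZVP//B3LYP-D3(BJ)/ma-def2-SVP (with p functions on hydrogen) in a conductor-like polarizable continuum model of water.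

Where does the step lead? The step has a reaction energy of -31.7 kcal/mol in electronic energy between the minima at the two ends of the path at B3LYP-D3(BJ)/ma-def2-SVP (with p functions on hydrogen) in a conductor-like polarizable continuum model of water. The path shows a reaction energy of -27.0 kcal/mol in electronic energy between the minima at the two ends of the path at ωB97M-V/def2-TZVP//B3LYP-D3(BJ)/ma-def2-SVP (with p functions on hydrogen) in a conductor-like polarizable continuum model of water. The blind forecast of -31.0 kcal/mol for the reaction energy in electronic energy between the minima at the two ends of the path at ωB97M-V/def2-TZVP//B3LYP-D3(BJ)/ma-def2-SVP (with p functions on hydrogen) in a conductor-like polarizable continuum model of water came out 4.0 kcal/mol too low.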